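`Clc1ccccc1[C@H:4]([O:2][CH:1]=[CH2:7])[CH:5]=[CH2:9]`

Six atoms carry every change in this step: C7, C1, O2, C4, C5 and C9. In the reactant `Clc1ccccc1[C@H:4]([O:2][CH:1]=[CH2:7])[CH:5]=[CH2:9]` they stand as an open chain, the vinyl group C7-C1 bound through O2 to C4, and C4 bound to the second vinyl group C5-C9. C4 also bears the chlorophenyl ring, which takes no part in the bond changes.

What has to happen to reach `Clc1ccccc1/[CH:4]=[CH:5]/[CH2:9][CH2:7][CH:1]=[O:2]`? The two chain ends join, and C7-C9 forms. The bond O2-C4 breaks. C1-O2 rises to a double bond, giving the aldehyde, and C4-C5 rises to a double bond next to the aryl ring. C7-C1 drops to a single bond, and C5-C9 drops to a single bond.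

What shape does the saddle point take? There the reacting atoms form a ring of six atoms, a chair. This structure and the minima on both sides were optimised at B3LYP-D3(BJ)/def2-SVP in the gas phase; the other levels are single points on those structures.

How high is the climb, and how does the number differ among these levels? The convention comes before any energy: barriers are counted from the reactant at its lowest located minimum; unless something else is named they are given in electronic energy, in the gas phase, at B3LYP-D3(BJ)/def2-SVP.

What does the change to the other basis set do while the dispersion correction is kept? In the calculation, set against B3LYP-D3(BJ)/def2-SVP, B3LYP-D3(BJ)/6-31G(d)//B3LYP-D3(BJ)/def2-SVP lowers the barrier, counted from the reactant at its lowest located minimum, by 2.0 kcal/mol, both in electronic energy in the gas phase.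

And with the correction left out as well? Here, set against B3LYP-D3(BJ)/def2-SVP, B3LYP/6-31G(d)//B3LYP-D3(BJ)/def2-SVP lowers the barrier, counted from the reactant at its lowest located minimum, by 2.3 kcal/mol, both in electronic energy in the gas phase.

Which barriers stand behind these shifts? For the geometry's own level the computed result is a barrier of 25.4 kcal/mol in electronic energy above the reactant at its lowest located minimum at B3LYP-D3(BJ)/def2-SVP in the gas phase.

The single point with the dispersion correction yields a barrier of 23.4 kcal/mol in electronic energy above the reactant at its lowest located minimum at B3LYP-D3(BJ)/6-31G(d)//B3LYP-D3(BJ)/def2-SVP in the gas phase.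

The remaining single point comes out as a barrier of 23.1 kcal/mol in electronic energy above the reactant at its lowest located minimum at B3LYP/6-31G(d)//B3LYP-D3(BJ)/def2-SVP in the gas phase.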